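`Cl[C:2]#[N+:8][O-:6].c1ccc([C:4](c2ccccc2)=[S:1])cc1`

The ring to keep in mind has five atoms: C2, N8, O6, C4 and S1. The reaction as drawn is `Cl[C:2]#[N+:8][O-:6].c1ccc([C:4](c2ccccc2)=[S:1])cc1>>Cl[C:2]1=[N:8][O:6][C:4](c2ccccc2)(c2ccccc2)[S:1]1`. The step drawn here, read from left to right, is a 1,3-dipolar cycloaddition of a nitrile oxide to a thiocarbonyl group.

On the left, C2 carries the chlorine and a triple bond to N8, and N8 carries O6, with a positive formal charge on N8 and a negative one on O6. The other partner has C4 with two phenyl groups and a double bond to S1. On the right, C2 and C4 are linked through S1 on one side and through N8 and O6 on the other. C2 keeps its chlorine, C4 keeps both phenyl groups, and neither formal charge remains. Each new bond joins an end of the three-atom unit C2, N8, O6 to an end of the two-atom unit C4, S1. Two bonds form, C2-S1 and O6-C4. C2-N8 is drawn triple on the left and double on the right, and S1-C4 drops to a single bond. N8 stands in the ring with the same two neighbours on both sides.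

Two conventions for these notes. Unless something else is named, an energy here is an electronic energy at B3LYP-D3(BJ)/def2-SVP in the gas phase and a barrier is counted from the complex of the two partners. Also, the charges are IAO charges and the bond orders are of Wiberg's kind, in the IAO basis.

The atoms to watch are C2 with S1 and O6 with C4: at 1% of the stretch of the path in which the bonds change, the electronic energy at B3LYP-D3(BJ)/def2-SVP in the gas phase is 4.1 kcal/mol above the complex of the two partners, with C2-S1 at 2.73 Å (bond order 0.08), O6-C4 at 2.93 Å (0.03).

Where does the transition state lie? The transition state is reached at 19% of the stretch of the path in which the bonds change. How high is that point? The calculation gives a 5.9 kcal/mol barrier in electronic energy above the complex of the two partners at B3LYP-D3(BJ)/def2-SVP in the gas phase. The same saddle point carries a 9.6 kcal/mol barrier in electronic energy above the complex of the two partners at ωB97M-V/def2-TZVP//B3LYP-D3(BJ)/def2-SVP in the gas phase.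

Which of the two new bonds has come further there? C2-S1 is further along than O6-C4 at the transition state. How far along do the forming bonds stand there? At the transition state the two forming bonds stand, on average, at 18% of their change in bond order; under 40% counts as early and over 60% as late, so it is early; the per cent of the stretch measures something else, the place on the way.

Do C2-S1 and O6-C4 change together or one after the other? Along the path O6-C4 lags behind C2-S1. Where on the stretch is each of them half changed? C2-S1 is half changed at 33% of the stretch of the path in which the bonds change, and O6-C4 is half changed at 70% of that stretch. The path has a single stage.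

Now C2-S1 and O6-C4 again: at 50% of the stretch of the path in which the bonds change, the electronic energy at B3LYP-D3(BJ)/def2-SVP in the gas phase is 3.6 kcal/mol below the complex of the two partners, with C2-S1 at 1.93 Å (bond order 0.81), O6-C4 at 2.41 Å (0.29). At 50% of that stretch the path is not yet at its end: the energy there lies 29.4 kcal/mol above the minimum at the product end of the path. The step has a reaction energy of -33.0 kcal/mol in electronic energy between the minima at the two ends of the path at B3LYP-D3(BJ)/def2-SVP in the gas phase. With the geometries unchanged, a better level, ωB97M-V/def2-TZVP, gives this step a reaction energy of -45.0 kcal/mol.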